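Start with what sits where. In `CC(C)(C)O/[CH:2]=[CH:8]/[CH2:5][B:3](Cl)Cl` a tert-butoxy group is attached through its oxygen to C2, C2 carries a double bond to C8, and C8 is joined to the methylene carbon C5, which holds the boron B3 with two chlorines on it. The reaction as drawn is `CC(C)(C)O/[CH:2]=[CH:8]/[CH2:5][B:3](Cl)Cl>>CC(C)(C)O[C@H:2]([CH:8]=[CH2:5])[B:3](Cl)Cl`. As drawn, from left to right, this step is a 1,3-borotropic shift of an allylboron compound. Read off the drawing, the B3-C2 bond forms and the B3-C5 bond breaks. C5-C8 rises to a double bond, and C8-C2 drops to a single bond. In the product the oxygen and the boron share one carbon, C2, and C8 and C5 make up a terminal vinyl group.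

How high is the climb, and where does the step end up? The forecaster reasoned that the empty orbital on boron could bond to both end carbons at once. It reasoned that the two chlorines should tighten that contact. The forecaster argued that the oxygen on C2 should push electron density into the double bond and help the attack by boron. The forecaster concluded that the barrier should sit below that of an unactivated allylborane. The forecaster expected the shift to cost energy overall, since the oxygen would lose its conjugation with the alkene and an internal alkene would give way to a terminal one.

Turning to the calculation, what follows is electronic energy at ωB97M-V/def2-TZVP on geometries from B3LYP-D3(BJ)/def2-SVP in the gas phase, with each barrier counted from the reactant at its lowest located minimum, wherever nothing else is named. The calculation finds a 24.2 kcal/mol barrier in electronic energy above the reactant at its lowest located minimum at ωB97M-V/def2-TZVP//B3LYP-D3(BJ)/def2-SVP in the gas phase. The blind forecast of 16.0 kcal/mol for the barrier in electronic energy above the reactant at its lowest located minimum at ωB97M-V/def2-TZVP//B3LYP-D3(BJ)/def2-SVP in the gas phase lies 8.2 kcal/mol under the calculated value.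

Other kinds of energy can be quoted for the same saddle point. With zero-point energy the step shows a 23.9 kcal/mol barrier in electronic energy with zero-point energy above the reactant at its lowest located minimum at ωB97M-V/def2-TZVP//B3LYP-D3(BJ)/def2-SVP in the gas phase. Enthalpy gives a 23.2 kcal/mol barrier in enthalpy above the reactant at its lowest located minimum at ωB97M-V/def2-TZVP//B3LYP-D3(BJ)/def2-SVP in the gas phase. Free energy gives a 26.1 kcal/mol barrier in free energy (harmonic, 1 atm) above the reactant at its lowest located minimum at ωB97M-V/def2-TZVP//B3LYP-D3(BJ)/def2-SVP in the gas phase. With the low modes treated after Grimme, the step shows a 25.1 kcal/mol barrier in free energy (low modes after Grimme, 1 atm) above the reactant at its lowest located minimum at ωB97M-V/def2-TZVP//B3LYP-D3(BJ)/def2-SVP in the gas phase. The standard state of a free energy for a dissolved species is the reference concentration at which that species is counted, in place of the reference pressure used for a gas. Counted that way, the harmonic treatment gives a 26.1 kcal/mol barrier in free energy (harmonic, 1 M) above the reactant at its lowest located minimum at ωB97M-V/def2-TZVP//B3LYP-D3(BJ)/def2-SVP in the gas phase, and the Grimme treatment gives a 25.1 kcal/mol barrier in free energy (low modes after Grimme, 1 M) above the reactant at its lowest located minimum at ωB97M-V/def2-TZVP//B3LYP-D3(BJ)/def2-SVP in the gas phase.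

The level of theory comes next, on the same geometries. With the saddle point and the minima on both sides kept as optimised at B3LYP-D3(BJ)/def2-SVP, the barrier in electronic energy above the reactant at its lowest located minimum in the gas phase comes to 26.9 kcal/mol at B3LYP-D3(BJ)/def2-SVP, 29.4 kcal/mol at B3LYP/6-31G(d), 27.1 kcal/mol at B3LYP-D3(BJ)/6-31G(d), 23.0 kcal/mol at M06-2X/def2-TZVP and 24.2 kcal/mol at ωB97M-V/def2-TZVP. Take the shifts one at a time: going from B3LYP-D3(BJ)/def2-SVP to B3LYP/6-31G(d)//B3LYP-D3(BJ)/def2-SVP, in electronic energy in the gas phase, raises the barrier, counted from the reactant at its lowest located minimum, by 2.5 kcal/mol. Next, going from B3LYP-D3(BJ)/def2-SVP to B3LYP-D3(BJ)/6-31G(d)//B3LYP-D3(BJ)/def2-SVP, in electronic energy in the gas phase, moves the barrier, counted from the reactant at its lowest located minimum, by 0.2 kcal/mol: the two values count as about the same. Then, going from B3LYP-D3(BJ)/def2-SVP to M06-2X/def2-TZVP//B3LYP-D3(BJ)/def2-SVP, in electronic energy in the gas phase, lowers the barrier, counted from the reactant at its lowest located minimum, by 3.9 kcal/mol.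

The last question is where the step leads. The step ends at a reaction energy that comes to 7.4 kcal/mol in electronic energy between the minima at the two ends of the path at ωB97M-V/def2-TZVP//B3LYP-D3(BJ)/def2-SVP in the gas phase. A second figure is a reaction energy that comes to 8.5 kcal/mol in electronic energy between the minima at the two ends of the path at B3LYP-D3(BJ)/def2-SVP in the gas phase. A third figure is a reaction energy that comes to 7.5 kcal/mol in electronic energy between the reactant and the product, each at its lowest located minimum at ωB97M-V/def2-TZVP//B3LYP-D3(BJ)/def2-SVP in the gas phase. The blind forecast of 6.0 kcal/mol for the reaction energy in electronic energy between the reactant and the product, each at its lowest located minimum at ωB97M-V/def2-TZVP//B3LYP-D3(BJ)/def2-SVP in the gas phase lies 1.5 kcal/mol under the calculated value and counts as a hit.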